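The bonds that have to be made and broken stand between the labelled atoms of `F[C:7](=[CH2:4])[CH:1]=[O:2].CCO[CH:6]=[CH2:9]>>CCO[C@@H:6]1[CH2:4][C:7](F)=[CH:1][O:2][CH2:9]1`. C4-C6 forms, O2-C9 forms, and C4-C7, C1-O2 and C6-C9 each drop to a single bond. As drawn, from left to right, this step is a hetero-Diels-Alder reaction of a heterodiene with an alkene.

So what are you looking at? The left-hand molecule is an unsaturated aldehyde, propenal with a fluorine on its central carbon. Read its chain of four atoms. C4 is a methylene end, double-bonded to C7; C7 is joined by a single bond to C1; C1 is the aldehyde carbon, with one hydrogen, and it is double-bonded to O2. That chain of C4, C7, C1 and O2 is the heterodiene, with a carbon at one terminus and an oxygen at the other. The second molecule is ethyl vinyl ether. Its alkene is made of C6 and C9: C6 carries the ethoxy group and one hydrogen, and C9 is a methylene end.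

Which end goes to which? As drawn, the carbon terminus C4 bonds to C6, the carbon with the ethoxy group, and the oxygen terminus O2 bonds to C9, the methylene end. Does any pair of atoms come apart outright? None does. C7-C1 rises to a double bond, and you can count the change: three double bonds are drawn on the left, and one is drawn on the right.

What do the reacting atoms carry? The fluorine stands on C7, an inner atom of the heterodiene, and it stays there in the product, now on the new double bond. The ethoxy group stands on C6, and its oxygen is attached to that atom on both sides of the arrow. C1 keeps its one hydrogen, while C4 and C9 keep two hydrogens each.

And the product? It is a dihydropyran, a six-membered ring with one oxygen in it. Walk round it and you pass C6, C4, C7, C1, O2 and C9. O2 is now an ether oxygen, bonded to C1 of the double bond and to C9. C6 is a stereocentre, drawn with one configuration.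

At the saddle point the reacting atoms form a ring of six atoms, and the shape is endo.

A bond's progress is the share made of its change in Wiberg bond order from end to end of the path; the energies, electronic, in the gas phase, at B3LYP-D3(BJ)/def2-SVP, count from the complex of the two partners. The step has a barrier of 31.3 kcal/mol and a reaction energy of -15.9 kcal/mol. The saddle point has C4-C6 at 1.99 Å (bond order 0.50) and O2-C9 at 2.10 Å (bond order 0.36). At the saddle point the two forming bonds have come 44% of their way on the mean; its class, 165 steps computed alike, has a median of 35%, with eight of ten from 28% to 42%: this step lies over the upper end of that span. These steps split at their median reaction energy, -29.0 kcal/mol: the more downhill half has its saddle points at a median of 30%, the other half at 39%: in this class the bonds have come less far at the saddle points of the more downhill steps; this step is of the less downhill half. Three classes, computed alike and ordered by their median reaction energies, each with that median and, behind it, the median of how far the bonds have come at its saddle points: 3,848 steps of the kind a Diels-Alder reaction: -34.9 kcal/mol, 35%; this step's own class, 165 steps: -29.0 kcal/mol, 35%; 90 steps of the kind a retro-Diels-Alder loss of an alkyne from a 7-oxanorbornadiene to a furan: +11.2 kcal/mol, 60%. Over the steps of this step's class the bond in C4-C6's place is the further along at the saddle point in 63 of every 100, the one in O2-C9's place in 0; in 37 the two are level or no call can be made; for this step no call can be made. A next step of this step's class has 7 points to allow for around the class's median: eight of ten or more of its steps keep within that; less far the more downhill that next step is.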